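Which number is the barrier of this step, when one saddle point seems to carry several?

Good question, and the place to begin is the drawing: `Fc1ccccc1[NH2+:1][BH3-:9].C1C[C:3](=[O:4])C1>>Fc1ccccc1[NH:1][BH2:9].C1C[CH:3]([OH:4])C1`. On the left, N1 carries a benzene ring with a fluorine on the ring carbon next to the one bonded to N1. N1 also carries B9, H1 and one further hydrogen, and it bears a formal plus charge. B9 bears a formal minus charge and carries H9 and two further hydrogens. The partner `[O:4]=[C:3]1CCC1` is a ring of four carbons with a carbonyl group. In that group, C3 is double-bonded to O4.

Now read across the arrow. B9-H9 breaks, H9-C3 forms, H1-N1 breaks, H1-O4 forms, and C3-O4 drops to a single bond. The step drawn here, read from left to right, is a transfer of two hydrogens from an amine borane to a carbonyl group.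

How high does the saddle point between these two ends stand? And how far does its height move from one kind of energy to another? Every value below belongs to the same saddle point, and each is a correct answer once its kind of energy is named. For this discussion, energies are given in electronic energy at ωB97M-V/def2-TZVP//B3LYP-D3(BJ)/def2-SVP in the gas phase and a barrier is counted from the separated molecules, unless something else is named.

The bare value for this step is a 5.9 kcal/mol barrier at ωB97M-V/def2-TZVP//B3LYP-D3(BJ)/def2-SVP in the gas phase, in electronic energy, above the separated molecules. Zero-point energy then brings us to a 5.6 kcal/mol barrier at ωB97M-V/def2-TZVP//B3LYP-D3(BJ)/def2-SVP in the gas phase, in electronic energy with zero-point energy, above the separated molecules. The thermal correction gives the step a 4.7 kcal/mol barrier at ωB97M-V/def2-TZVP//B3LYP-D3(BJ)/def2-SVP in the gas phase, in enthalpy, above the separated molecules. Free energy is the kind many chemists reach for, and here the calculation has an 18.5 kcal/mol barrier at ωB97M-V/def2-TZVP//B3LYP-D3(BJ)/def2-SVP in the gas phase, in free energy (harmonic, 1 atm), above the separated molecules. A different treatment of the soft vibrations yields a 19.0 kcal/mol barrier at ωB97M-V/def2-TZVP//B3LYP-D3(BJ)/def2-SVP in the gas phase, in free energy (low modes after Grimme, 1 atm), above the separated molecules.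

One choice remains, the reference state. A standard state of a free energy for dissolved molecules is the fixed reference concentration of each solute at which that free energy is quoted. On that footing, the harmonic treatment gives a 16.6 kcal/mol barrier at ωB97M-V/def2-TZVP//B3LYP-D3(BJ)/def2-SVP in the gas phase, in free energy (harmonic, 1 M), above the separated molecules. The treatment of the soft vibrations gives a 17.1 kcal/mol barrier at ωB97M-V/def2-TZVP//B3LYP-D3(BJ)/def2-SVP in the gas phase, in free energy (low modes after Grimme, 1 M), above the separated molecules.

Now to where the step leads. The path has a -14.0 kcal/mol reaction energy at ωB97M-V/def2-TZVP//B3LYP-D3(BJ)/def2-SVP in the gas phase, in electronic energy, between the minima at the two ends of the path. It also has a -13.1 kcal/mol reaction energy at B3LYP-D3(BJ)/def2-SVP in the gas phase, in electronic energy, between the minima at the two ends of the path.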